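`Clc1ccccc1/[CH:4]=[CH:6]\[O:7][CH2:9][C:5]#[CH:1]`

C4-C1 to be made, O7-C9 to be broken: that is what you read off `Clc1ccccc1/[CH:4]=[CH:6]\[O:7][CH2:9][C:5]#[CH:1]>>Clc1ccccc1[C@H:4]([CH:1]=[C:5]=[CH2:9])[CH:6]=[O:7]`. As drawn, from left to right, this step is a propargyl Claisen-type [3,3]-sigmatropic rearrangement to an allene.

What are you looking at on the left? It is a propargyl vinyl ether, and O7 is the atom that links its two halves. On one side of O7 stands C6, joined by a double bond to C4. C4 carries the ortho-chlorophenyl group, and C4 and C6 each bear one hydrogen. As drawn, the aryl group on C4 and O7 on C6 stand on the same side of that double bond. On the other side of O7 stands the methylene carbon C9, joined to C5. C5 bears no hydrogen and is the inner carbon of a terminal alkyne, and C1, the end of the triple bond, bears one hydrogen.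

Which atoms take part? Six, in one chain: C4, C6, O7, C9, C5, C1. The two ends of that chain, C4 and C1, are the atoms of the new bond, and at the saddle point these reacting atoms form a ring of six atoms. The aryl group stands on C4 as the one substituent on the chain.

What has to change along the chain? C6-O7 rises to a double bond. C4-C6 drops to a single bond. C9-C5 rises to a double bond. C5-C1 drops from a triple bond to a double bond.

What is new on the right? An aldehyde, with O7 on C6, and an allene running from C1 through C5 to a methylene end at C9. C4 now bears hydrogen, the aryl group, C6 and C1, four different groups, and it is drawn as a stereocentre.

Counted from the reactant at its lowest located minimum; in this class one molecule passes through the saddle point; all at B3LYP-D3(BJ)/def2-SVP in the gas phase, the geometries and harmonic frequencies too. The energy that vibrations keep at absolute zero, the zero-point energy, differs between starting point and saddle point: that difference is added. 25.9 kcal/mol in electronic energy, 24.0 kcal/mol with zero-point energy: a correction of -1.9 kcal/mol. 177 reactions counted for the class: a median correction of -1.8 kcal/mol, four in five between -2.0 kcal/mol and -1.1 kcal/mol. A margin of 0.7 kcal/mol around the electronic barrier less 1.8 kcal/mol took in at least four in five of these reactions: keep it for a further reaction. What the median correction gives here, 24.1 kcal/mol, misses the computed 24.0 kcal/mol by 0.1 kcal/mol: inside the margin.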